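The bonds to make and break in `FC(F)[C@@:5]([CH:4]=[O:9])([O-:2])[CH:8](F)F>>FC(F)[C:5]([C@H:4]([O-:9])[CH:8](F)F)=[O:2]`: C8-C4 forms and C5-C8 breaks. On the left, C5 carries the charged oxygen O2, two difluoromethyl groups, one of them through C8, and the aldehyde carbon C4, which is double-bonded to O9. On the right, the C8 group sits on C4, and C4 also keeps its hydrogen. O2-C5 rises to a double bond, and C4-O9 drops to a single bond. The step drawn here, read from left to right, is an alpha-ketol rearrangement of an alkoxide, a carbon group passing from the carbinol carbon to the carbonyl carbon.

Note to self, the thing to pin down here: what does "the barrier" of this one saddle point actually mean? How high does it stand over the reactant? What becomes of that figure as zero-point energy, enthalpy, free energy, the low modes and the standard state come in, one at a time? How far does it move when the geometries stay put and only the energy method changes? And where does the step end up, relative to where it began?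

Convention for these notes: what follows is electronic energy at ωB97M-V/def2-TZVP on geometries from B3LYP-D3(BJ)/ma-def2-SVP (with p functions on hydrogen) in a conductor-like polarizable continuum model of water wherever nothing else is named, with each barrier counted from the reactant at its lowest located minimum; the geometries were optimised in that medium too. Start with the bare electronic energy, where the saddle point stands at a 29.0 kcal/mol barrier at ωB97M-V/def2-TZVP//B3LYP-D3(BJ)/ma-def2-SVP (with p functions on hydrogen) in a conductor-like polarizable continuum model of water, in electronic energy, above the reactant at its lowest located minimum. The next rung of the ladder is a 27.7 kcal/mol barrier at ωB97M-V/def2-TZVP//B3LYP-D3(BJ)/ma-def2-SVP (with p functions on hydrogen) in a conductor-like polarizable continuum model of water, in electronic energy with zero-point energy, above the reactant at its lowest located minimum. The enthalpy of activation is the enthalpy difference between the saddle point and the reactant, which is the energy difference corrected for zero-point and thermal motion at constant pressure. For this step the calculation has a 27.7 kcal/mol barrier at ωB97M-V/def2-TZVP//B3LYP-D3(BJ)/ma-def2-SVP (with p functions on hydrogen) in a conductor-like polarizable continuum model of water, in enthalpy, above the reactant at its lowest located minimum. Free energy is the following rung, and here the saddle point comes out at a 27.1 kcal/mol barrier at ωB97M-V/def2-TZVP//B3LYP-D3(BJ)/ma-def2-SVP (with p functions on hydrogen) in a conductor-like polarizable continuum model of water, in free energy (harmonic, 1 atm), above the reactant at its lowest located minimum. Switching the treatment of the low modes brings a 27.5 kcal/mol barrier at ωB97M-V/def2-TZVP//B3LYP-D3(BJ)/ma-def2-SVP (with p functions on hydrogen) in a conductor-like polarizable continuum model of water, in free energy (low modes after Grimme, 1 atm), above the reactant at its lowest located minimum. The standard state is the final switch, and the harmonic route then has a 27.1 kcal/mol barrier at ωB97M-V/def2-TZVP//B3LYP-D3(BJ)/ma-def2-SVP (with p functions on hydrogen) in a conductor-like polarizable continuum model of water, in free energy (harmonic, 1 M), above the reactant at its lowest located minimum. The Grimme route has a 27.5 kcal/mol barrier at ωB97M-V/def2-TZVP//B3LYP-D3(BJ)/ma-def2-SVP (with p functions on hydrogen) in a conductor-like polarizable continuum model of water, in free energy (low modes after Grimme, 1 M), above the reactant at its lowest located minimum.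

Now the other axis, with the geometries held: what does each energy method make of this saddle point? Keeping the structures of the saddle point and of the minima on both sides as B3LYP-D3(BJ)/ma-def2-SVP (with p functions on hydrogen) gave them, the barrier in electronic energy above the reactant at its lowest located minimum in a conductor-like polarizable continuum model of water is 24.7 kcal/mol at B3LYP-D3(BJ)/ma-def2-SVP (with p functions on hydrogen), 23.2 kcal/mol at B3LYP-D3(BJ)/def2-TZVP, 28.8 kcal/mol at M06-2X/def2-TZVP and 29.0 kcal/mol at ωB97M-V/def2-TZVP.

Where does the step lead? On the right, C5 is a ketone carbon and C4 carries O9 as the charged oxygen, so the alkoxide has moved from O2 to O9. The step has a reaction energy of 1.0 kcal/mol at B3LYP-D3(BJ)/ma-def2-SVP (with p functions on hydrogen) in a conductor-like polarizable continuum model of water, in electronic energy, between the minima at the two ends of the path. It has a reaction energy of 1.9 kcal/mol at ωB97M-V/def2-TZVP//B3LYP-D3(BJ)/ma-def2-SVP (with p functions on hydrogen) in a conductor-like polarizable continuum model of water, in electronic energy, between the minima at the two ends of the path.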